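`C[CH3:9].O=[C:1](O)[NH2:7]`

The two reactants are ethane, `C[CH3:9]`, and a second molecule, `N[C:1](O)=[O:8]`, in which one carbon bears three heteroatom groups. C9 is a carbon of ethane that carries a methyl group and hydrogens, among them H9. C1 is double-bonded to O8 and single-bonded to a hydroxyl group and to the amino nitrogen N7. From this pair the data set holds two reactions that share two of their changes. In both, C9-H9 breaks and C9-C1 forms.

The fork lies in the atom that takes up H9. In channel 1, `C[CH3:9].N[C:1](O)=[O:8]>>C[CH2:9][C:1](N)(O)[OH:8]`, H9-O8 forms and C1-O8 drops to a single bond. The product is one molecule, `CCC(N)(O)O`, whose central carbon carries an ethyl group, an amino group and two hydroxyl groups. In channel 2, `C[CH3:9].O=[C:1](O)[NH2:7]>>C[CH2:9][C:1](=O)O.[NH3:7]`, H9-N7 forms and C1-N7 breaks. The product side is then two molecules, `CCC(=O)O` and `N`. In each channel the reacting atoms form a ring of four atoms at the transition state.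

From the structures alone, the forecaster reasoned that both barriers would be very high, since a nonpolar bond from carbon to hydrogen would have to be cut with no acidity or basicity to help. For channel 1 the forecaster argued that only the pi part of the carbonyl group would have to be given up, and that the polarised, lone-pair-bearing oxygen would take up the hydrogen readily. For channel 2 the forecaster reasoned that a whole sigma bond to carbon would have to be cut, and that nitrogen would be the poorer acceptor of the hydrogen. It reasoned that a four-centre arrangement of two sigma bonds would force a tighter geometry. The forecaster thought that the stability of the products of channel 2 would arrive too late to help its barrier. The forecaster expected that channel 1 would have the lower barrier.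

On the convention of the energies: barriers are counted from the separate reactants, each as the data set optimised it on its own; unless something else is named they are given in electronic energy, in the gas phase, at B3LYP-D3/TZVP. The energies are the RGD1 data set's own, at B3LYP-D3/TZVP; the set assigned each saddle point to its reaction with a trained classifier and reports no path followed from any of them at a DFT level; bond orders and charges are ours, at B3LYP-D3(BJ)/def2-SVP on the data set's geometries. On the two barriers, the blind forecast that channel 1 would have the lower barrier does not hold: the barrier in electronic energy at B3LYP-D3/TZVP in the gas phase (above the separate reactants, each as the data set optimised it on its own) on channel 1, 75.4 kcal/mol, and that on channel 2, 75.9 kcal/mol, are about the same. In the calculation, the barrier in electronic energy at B3LYP-D3/TZVP in the gas phase (above the separate reactants, each as the data set optimised it on its own) of channel 2 and that of channel 1 lie 0.5 kcal/mol apart, which counts as about the same. No winner is named among these channels: the data set holds further channels from this reactant that are not told here.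

The two product sides are a separate question: the reaction energy in electronic energy at B3LYP-D3/TZVP in the gas phase (between the molecules of the two sides, each as the data set optimised it on its own) on channel 1, 7.3 kcal/mol, is higher than that on channel 2, -0.7 kcal/mol.

What sets the two saddle points apart is read from bond orders and charges; by bond order is meant the Wiberg bond order in the IAO basis, by charge the IAO charge, at B3LYP-D3(BJ)/def2-SVP on the data set's geometries. On the position of each saddle point, the transition state is central in both channels. For channel 1, the three forming and breaking bonds have made 51% of their change in bond order on average at the transition state of channel 1, and for channel 2, the four forming and breaking bonds have made 50% of their change in bond order on average at the transition state of channel 2. Within the four-atom ring of channel 1, C9-H9 is further along than C9-C1 at the transition state of channel 1, and at the transition state of channel 1, C9-C1 is less advanced than H9-O8. In the ring of channel 2, at the transition state of channel 2, C9-H9 is further along than C9-C1. For the bond to the departing nitrogen, C9-H9 is further along than C1-N7 at the transition state of channel 2, and at the transition state of channel 2, C1-N7 is less advanced than H9-N7. How evenly the changes are spread is given by one number per channel: the synchronicity at the transition state of channel 1, 0.79, and that at the transition state of channel 2, 0.82, are about the same.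

The charges on the shared atoms can be set side by side. For the ethane carbon, the charge on C9 at the transition state of channel 1, -0.56 e, is more negative than that at the transition state of channel 2, -0.50 e. For the hydrogen between the two partners, the charge on H9 at the transition state of channel 1, 0.32 e, is more positive than that at the transition state of channel 2, 0.29 e. For the central carbon of the second reactant, the charge on C1 at the transition state of channel 1, 0.61 e, is more positive than that at the transition state of channel 2, 0.57 e. The atom that takes up H9 differs between the channels: the computed structures show O8 with a charge of -0.59 e at the transition state of channel 1 and N7 with a charge of -0.47 e at the transition state of channel 2.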